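Which bonds change in `Br[C:2](/[CH:8]=[CH:7]\[CH:6]=[CH2:9])=[CH2:1]>>Br[C:2]1=[CH:8][CH:7]=[CH:6][CH2:9][CH2:1]1`, and what barrier does the step have?

As drawn, from left to right, this step is a 6 pi electrocyclic ring closure.

One bond has to be made, C9-C1, and none has to be broken; every other change is a change of bond order along the carbon chain. The reactant `[CH2:9]=[CH:6]/[CH:7]=[CH:8]\[C:2](=[CH2:1])Br` is an open chain of six carbons, in the sequence C1, C2, C8, C7, C6, C9, with three double bonds: C2-C1 at one end, C7-C8 in the middle and C9-C6 at the other end. The two links between them, C8-C2 and C6-C7, are drawn as single bonds. The middle double bond C7-C8 is drawn with C2 and C6 cis to each other.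

C1 and C9 are the two chain ends. Each is a methylene end with two hydrogens and a double bond to its neighbour, and the new bond joins these two carbons. C2, the neighbour of C1, carries the bromine atom, the one substituent in the molecule, and has no hydrogen. C8, C7 and C6 carry one hydrogen each.

All six carbons take part in a bond change. C9-C1 forms and closes the ring. C2-C1 drops to a single bond, and so does C9-C6. C8-C2 rises to a double bond, and so does C6-C7, while C7-C8 drops to a single bond.

What is new in the product `Br[C:2]1=[CH:8][CH:7]=[CH:6][CH2:9][CH2:1]1` is its six-membered ring, closed by C9-C1: C1 and C9 are now methylene groups joined to each other, and the bromine atom on C2 now stands on a ring double bond.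

On geometries from B3LYP-D3(BJ)/def2-SVP throughout: electronic energies in the gas phase, with barriers from the reactant at its lowest located minimum. 24.2 kcal/mol at B3LYP-D3(BJ)/def2-SVP, 25.2 kcal/mol at B3LYP-D3(BJ)/def2-TZVP: this step's barrier moves by +1.0 kcal/mol between the two. Eight of ten of the 171 steps of its class computed alike show a move between +0.1 kcal/mol and +1.0 kcal/mol, with a median of +0.6 kcal/mol: this step lies at the upper edge of that span. The barrier at B3LYP-D3(BJ)/def2-SVP with the class's median added came within 0.5 kcal/mol of the barrier at B3LYP-D3(BJ)/def2-TZVP in eight of ten or more of these steps: allow for as much on a next step of the class. For this step too the sum came within the allowance: 24.8 kcal/mol, 0.4 kcal/mol from its barrier at B3LYP-D3(BJ)/def2-TZVP.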